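In the reaction `O=[C:4]1[CH2:8][CH:5]=[C:2](c2ncco2)[C@H:3](c2ccccc2)[O:6]1>>O=[C:4]=[O:6].c1ccc(/[CH:3]=[C:2](\c2ncco2)[CH:5]=[CH2:8])cc1`, a phenyl group sits on C3 and an oxazole ring sits on its neighbour C2. The step drawn here, read from left to right, is a retro-hetero-Diels-Alder loss of carbon dioxide from a 3,6-dihydro-2-pyranone to a diene.

What does the reactant look like around these two groups? It is a six-membered ring with one oxygen among its members. Walking round from the ester group, C4 carries the carbonyl oxygen and is bonded to the ring oxygen O6 and to C8. C8 is a methylene carbon bonded to C5. C5 carries one hydrogen and is double-bonded to C2. C2 carries no hydrogen, and the oxazole ring is attached to it through the ring carbon that lies between its nitrogen and its oxygen. C3 closes the ring to O6, carries one hydrogen beside its phenyl group, and is a stereocentre as drawn.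

Which bonds break? There are two, C8-C4 and C3-O6, both of them ring bonds.

What becomes of the other ring bonds? O6-C4 rises to a double bond, which gives `O=[C:4]=[O:6]`, with C4 as its central carbon. C8-C5 rises to a double bond. C5-C2 drops to a single bond. C2-C3 rises to a double bond.

What is the second product? It is the diene `[CH2:8]=[CH:5]/[C:2](=[CH:3]/c1ccccc1)c1ncco1`, a chain of C8, C5, C2 and C3 with C8 as its methylene end.

A barrier is counted from the reactant at its lowest located minimum; the barriers told here are electronic energies, all at B3LYP-D3(BJ)/def2-SVP; a solvent model enters by single points alone, on the geometries optimised in the gas phase. For this step the calculation gives a barrier of 32.0 kcal/mol in a conductor-like polarizable continuum model of acetonitrile and of 33.0 kcal/mol in the SMD (solvation model based on density) continuum model of acetonitrile, a shift of +1.0 kcal/mol with the change of model. Taking the 493 counted steps of the class together, this change of model moves the barrier by +0.7 kcal/mol in the median; +0.3 kcal/mol to +1.1 kcal/mol covers eight of ten steps; this step, itself counted, lies within that span. Should a further step of the class come up, add 0.7 kcal/mol to the value in the conductor-like model of acetonitrile, and the result estimates that step's barrier in the SMD model of acetonitrile; the margin that goes with the estimate is 0.4 kcal/mol (so far does the span reach from its median); that margin is on the change of model alone; more than half of the median shift is margin here (0.4 kcal/mol of 0.7 kcal/mol): the direction carries to a further step, the size much less so. With this step's own numbers the rule reads 32.0 kcal/mol plus 0.7 kcal/mol, or 32.7 kcal/mol; in the SMD model of acetonitrile the calculation finds 33.0 kcal/mol, a distance of 0.3 kcal/mol, inside the margin; the barrier in the conductor-like model of acetonitrile, left as it is, lies 1.0 kcal/mol from the value computed in the SMD model of acetonitrile.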